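`O=[C:7]1[CH:1]=[C:4](F)[C@@H:5]1F`

Fluorine sits on C4 and on C5, and the carbonyl carbon C7 is bonded to C5, as the reaction drawn shows: `O=[C:7]1[CH:1]=[C:4](F)[C@@H:5]1F>>O=[C:7]=[CH:1]/[C:4](F)=[CH:5]/F`. The step drawn here, read from left to right, is an electrocyclic ring opening of a cyclobutenone to a vinylketene. The reactant `O=[C:7]1[CH:1]=[C:4](F)[C@@H:5]1F` is a four-membered ring of C7, C1, C4 and C5 with a carbon-carbon double bond between C1 and C4; C1 bears one hydrogen, and C5, a stereocentre, bears one hydrogen beside its fluorine. The product `O=[C:7]=[CH:1]/[C:4](F)=[CH:5]/F` is an open chain of four carbons in the order C7, C1, C4, C5, with the oxygen on C7 at one end and the fluorine on C5 at the other. The C7-C5 bond breaks, and the ring is gone. C1-C4 drops to a single bond. C7-C1 rises to a double bond, which gives the ketene unit, and C4-C5 rises to a double bond. Across C4-C5 the fluorine on C5 stands trans to C1, as drawn. By reaction energy is meant the difference between the reactant and the product, each at its lowest located minimum; all energies are electronic energies in the gas phase; one set of geometries, optimised at B3LYP-D3(BJ)/def2-SVP, serves both levels. The reaction energy of this step is -2.4 kcal/mol at B3LYP-D3(BJ)/def2-SVP, 1.1 kcal/mol at ωB97M-V/def2-TZVP: a shift of +3.5 kcal/mol; the two levels give the reaction energy opposite signs. For this class (919 counted steps), the median shift is +2.6 kcal/mol and eight of ten fall between +1.2 kcal/mol and +4.1 kcal/mol; among those counted, this step lies inside that span. As to a further step of the class, its reaction energy at B3LYP-D3(BJ)/def2-SVP plus 2.6 kcal/mol stands for the one at ωB97M-V/def2-TZVP, usually to within 1.5 kcal/mol, that span's farthest reach from its median; that margin is on the change of level alone. For this step the rule yields -2.4 kcal/mol plus 2.6 kcal/mol, that is 0.2 kcal/mol; the value computed at ωB97M-V/def2-TZVP is 1.1 kcal/mol, a gap of 0.9 kcal/mol, inside the margin.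

How often such an estimate holds was counted on some computed cases of the class; for further cases it may hold less often.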